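`O=[N+]([O-])[c:13]1[c:3]([O:6][CH2:8][CH:9]=[CH2:10])cc[cH:11][cH:1]1>>O=[N+]([O-])[C@:13]1([CH2:10][CH:9]=[CH2:8])[C:3](=[O:6])C=C[CH:11]=[CH:1]1`

`FC(F)(F)O[c:13]1[c:3]([O:6][CH2:8][CH:9]=[CH2:10])[cH:11][cH:1][cH:7][cH:12]1>>FC(F)(F)O[C@@:13]1([CH2:10][CH:9]=[CH2:8])[C:3](=[O:6])[CH:11]=[CH:1][CH:7]=[CH:12]1`

The two reactions shown share their class: either one, taken from left to right as drawn, is a Claisen-type [3,3]-sigmatropic rearrangement of an allyl vinyl or allyl aryl ether, sulfide or amine.

In both the nitro member and the trifluoromethoxy member, the left-hand side is an allyl aryl ether: O6 joins ring carbon C3 to an allyl chain running through C8 and C9 to C10, with a double bond between C9 and C10. The ring is a benzene ring, and C13, the ring carbon next to C3, bears the group that separates the two members. Each right-hand side is a cyclohexadienone, a six-membered ring in which C3 is the carbonyl carbon and C13 is a ring carbon with four single bonds. The right-hand side has the C13-C10 bond, which the left-hand side lacks, and the O6-C8 bond is gone. C3-O6 rises to a double bond, C8-C9 rises to a double bond, and C9-C10 drops to a single bond. The allyl chain is thus attached to C13 through C10. C13-C3 drops to a single bond, as does the ring bond from C13 to C1 in the nitro member and from C13 to C12 in the trifluoromethoxy member. The changed group is the nitro group, bound through its nitrogen, in one member and the trifluoromethoxy group, bound through its oxygen, in the other. On both sides of each reaction it stands on C13, an atom whose bonds change: on the left beside C3, on the right on the carbon that also carries the new bond to C10.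

Gas phase and electronic energy are common to the four reaction energies; for both members the reaction energy is taken between the reactant and the product, each at its lowest located minimum, right-hand side less left-hand side; structures are not part of the comparison: reactants and products are those optimised at B3LYP-D3(BJ)/def2-SVP for both levels; two reaction energies within 1.0 kcal/mol of each other are too close to call; otherwise the more negative one is named as the lower.

Taken at B3LYP/def2-SVP, the reaction energy is 13.0 kcal/mol in the nitro member's case and 15.4 kcal/mol in the trifluoromethoxy member's; the difference comes to 2.4 kcal/mol, and the lower value belongs to the nitro member.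

At B3LYP-D3(BJ)/def2-SVP the nitro member shows a reaction energy of 10.8 kcal/mol, the trifluoromethoxy member one of 12.6 kcal/mol: the nitro member is lower in reaction energy by 1.8 kcal/mol.

The difference, the trifluoromethoxy member's reaction energy less the nitro member's, is itself a reaction energy: that of a formal exchange, the trifluoromethoxy member's reaction run forwards and the nitro member's run backwards.

The shifts from B3LYP/def2-SVP to B3LYP-D3(BJ)/def2-SVP are -2.2 kcal/mol (the nitro member) and -2.8 kcal/mol (the trifluoromethoxy member): the difference goes from +2.4 kcal/mol to +1.8 kcal/mol, a change of 0.6 kcal/mol.

The count for this class covers 1,479 pairs built from 1,517 reactions: a pair's difference changes by a median of 0.7 kcal/mol, against 1.5 kcal/mol for a reaction energy alone, both as sizes; in eight pairs out of ten the change is 1.5 kcal/mol or less; a lower member can be named at B3LYP/def2-SVP in 1,088 pairs: at B3LYP-D3(BJ)/def2-SVP the same member is lower in 931, the other in 5, and the call is too close in 152; this pair was itself counted.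

For one more pair from the class, no correction is applied: the difference at B3LYP/def2-SVP is taken over at B3LYP-D3(BJ)/def2-SVP, and eight times out of ten that misses by 1.5 kcal/mol or less; of the 1,088 ranked pairs the ranking survives in 931; one reaction energy alone shifts by 1.5 kcal/mol in the median, at least double the 0.7 kcal/mol of a difference; agreement between the two settings is counted; the accuracy of either level is a separate matter.

The rule, applied to this pair, misses by 0.6 kcal/mol, within the 1.5 kcal/mol allowed; the ranking is the same both times: the nitro member lies lower at B3LYP/def2-SVP and at B3LYP-D3(BJ)/def2-SVP.

How often such an estimate holds was counted on some computed cases of the class; for further cases it may hold less often.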